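`C[n:8]1[n:1][n:9][c:5](-c2ccc(-c3ccccc3Cl)o2)[n:3]1`

The bonds to break are C5-N9 and N8-N1, and the reaction with its labelled atoms is `C[n:8]1[n:1][n:9][c:5](-c2ccc(-c3ccccc3Cl)o2)[n:3]1>>C[N-:8][N+:3]#[C:5]c1ccc(-c2ccccc2Cl)o1.[N:1]#[N:9]`. The step drawn here, read from left to right, is a loss of dinitrogen from a 2-substituted tetrazole to a nitrile imine. The left side is a single molecule, `C[n:8]1[n:1][n:9][c:5](-c2ccc(-c3ccccc3Cl)o2)[n:3]1`. Its five-membered ring holds four nitrogens and one carbon, in the order N8, N1, N9, C5, N3, with N3 closing back onto N8. N8 carries a methyl group. C5 carries a furan ring through a carbon next to the furan oxygen, and the other carbon next to that oxygen carries a phenyl ring with a chlorine beside the point of attachment. The right side is two molecules. One is dinitrogen, `[N:1]#[N:9]`, made of N1 and N9, the two ring atoms that lie side by side between the broken bonds, and N1-N9 is a triple bond there. The other is `C[N-:8][N+:3]#[C:5]c1ccc(-c2ccccc2Cl)o1`, with an open chain of three atoms, N8, N3 and C5. Breaking C5-N9 and N8-N1 opens the ring at two places and cuts it into these two parts. No pair of atoms is joined on the right that was unjoined on the left, so the step makes no new connection between atoms. In the chain, C5-N3 is drawn as a triple bond. N8 bears a formal negative charge and N3 a formal positive charge, whereas the ring on the left is drawn with no formal charges. The energies are electronic, in the gas phase; both levels are run on one set of geometries, from B3LYP-D3(BJ)/def2-SVP; each reaction energy is taken between the separate, relaxed molecules of the two sides. At M06-2X/def2-TZVP this step's reaction energy is 22.3 kcal/mol; at ωB97M-V/def2-TZVP it is 25.3 kcal/mol: a shift of +3.0 kcal/mol. Over 274 counted steps of this class, the median shift is +3.6 kcal/mol and eight of ten fall between +3.0 kcal/mol and +5.4 kcal/mol; this step is among those counted and lies at the lower end of that span. Given a further step of the class, the class's rule gives its reaction energy at ωB97M-V/def2-TZVP as the one at M06-2X/def2-TZVP plus 3.6 kcal/mol, usually to within 1.8 kcal/mol, that span's farthest reach from its median; such a margin covers the move from one level to the other and says nothing of the error left at the second. For this step the rule yields 22.3 kcal/mol plus 3.6 kcal/mol, that is 25.9 kcal/mol; the value computed at ωB97M-V/def2-TZVP is 25.3 kcal/mol, a gap of 0.6 kcal/mol, inside the margin.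

How often such an estimate holds was counted on some computed cases of the class; for further cases it may hold less often.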